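Notes to self on this cycloaddition, starting from what is drawn. One partner is `F[C:1](=[CH2:8])[CH:5]=[O:6]`: C1 carries the fluorine and sits between the methylene end C8 and the aldehyde carbon C5, which is double-bonded to O6. So C8, C1, C5 and O6 make a four-atom chain with two double bonds. The other partner is `C1C[CH:9]=[CH:2]O1`, a five-membered ring with one oxygen; its double bond is C9-C2, and C2 is the carbon attached to the ring oxygen. The product is `F[C:1]1=[CH:5][O:6][C@@H:2]2OCC[C@@H:9]2[CH2:8]1`.

Bookkeeping of the bonds. C8-C9 forms and O6-C2 forms. C8-C1 drops to a single bond, C5-O6 drops to a single bond, C9-C2 drops to a single bond, and C1-C5 rises to a double bond. In the product C2 bears two oxygens, the old ring oxygen and O6. The reacting atoms form a ring of six atoms at the transition state, and the path treated is the endo one.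

What would one expect from the structures alone? The forecaster reasoned that the enol ether pushes electron density from C9 toward the methylene end C8 of the fluorinated partner. It reasoned that fluorine on C1 makes that partner still hungrier for electrons, so the barrier should be reduced. The carbon-carbon bond was expected to change before the carbon-oxygen bond, with C2 taking on cationic character that its own ring oxygen should support. The forecaster thought that this imbalance would stop short of an intermediate, so the path should run in one stage. The forecaster argued that two sigma bonds are bought for two pi bonds, so the transition state should be early. For the barrier, the forecaster judged that the pairing should be an activated one, and that counting from the complex would add something.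

Now the path itself. Conventions once: what follows is electronic energy at B3LYP-D3(BJ)/def2-SVP in the gas phase wherever nothing else is named, with each barrier counted from the complex of the two partners; bond orders are Wiberg bond orders in the IAO basis.

The place to look on the way up is the pair of gaps between the partners: at 26% of the stretch of the path in which the bonds change the electronic energy at B3LYP-D3(BJ)/def2-SVP in the gas phase is 16.9 kcal/mol above the complex of the two partners, with C8-C9 at 2.14 Å (bond order 0.31), O6-C2 at 2.52 Å (0.10). The top of the profile is a barrier in electronic energy above the complex of the two partners at B3LYP-D3(BJ)/def2-SVP in the gas phase that comes to 19.2 kcal/mol. The same geometries give a barrier in electronic energy above the complex of the two partners at ωB97M-V/def2-TZVP//B3LYP-D3(BJ)/def2-SVP in the gas phase that comes to 24.8 kcal/mol. On the height: the blind forecast of 15.0 kcal/mol for the barrier in electronic energy above the complex of the two partners at B3LYP-D3(BJ)/def2-SVP in the gas phase lies 4.2 kcal/mol under the calculated value.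

Where on the path does that top lie? The blind forecast that the transition state would be early holds: judged by how far the bond changes have come, the transition state is early.

Next thing to check is the oxygen end, past the top, where O6 and C2 still have to find each other: at 75% of the stretch of the path in which the bonds change the electronic energy at B3LYP-D3(BJ)/def2-SVP in the gas phase is 5.6 kcal/mol above the complex of the two partners, with C8-C9 at 1.58 Å (bond order 0.93), O6-C2 at 1.97 Å (0.54). Regarding the sequence of the two new bonds, the blind forecast that C8-C9 would change before O6-C2 along the path holds: along the path C8-C9 changes before O6-C2. Is there any stop on the way? The forecast that the path would run in one stage holds: the path has a single stage.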